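How high is the barrier of this step, `N#CC[CH2:9][CH2:5][O:1][CH:4]=[O:2]>>N#CC[CH:9]=[CH2:5].[O:1]=[CH:4][OH:2]`, and is there just one number for it?

Good question, and we start with the bonds. H9-O2 forms, H9-C9 breaks and C5-O1 breaks. The drawing shows what that does to the neighbours: C9-C5 rises to a double bond, O1-C4 rises to a double bond, and C4-O2 drops to a single bond. Two molecules come away, `[CH2:5]=[CH:9]CC#N` and `[O:1]=[CH:4][OH:2]`. The reacting atoms H9, C9, C5, O1, C4 and O2 form a ring of six atoms at the transition state.

The step drawn here, read from left to right, is an ester pyrolysis (syn elimination of an acid from a carboxylic or carbonic ester).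

Three things are open. From which starting point is the height counted? What becomes of it when the level of theory changes and the structures stay? Where does the step lead?

Any height needs a convention. The level is ωB97M-V/def2-TZVP//B3LYP-D3(BJ)/def2-SVP in the gas phase and the energies are given in electronic energy, unless something else is named; a barrier is counted from the reactant at its lowest located minimum. With that convention, the step has a barrier in electronic energy above the reactant at its lowest located minimum at ωB97M-V/def2-TZVP//B3LYP-D3(BJ)/def2-SVP in the gas phase that comes to 54.3 kcal/mol.

Now the starting point. One molecule goes in, so there is no pair of separated partners and no complex of two to count from. The path does have a minimum of its own at its reactant end, and that gives a second place to start. Measured from there, the calculation arrives at a barrier in electronic energy above the minimum at the reactant end of the path at ωB97M-V/def2-TZVP//B3LYP-D3(BJ)/def2-SVP in the gas phase that comes to 54.3 kcal/mol.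

Next comes the level of theory. The structures stay put, and only the method for the energy changes. Keeping the structures of the saddle point and of the minima on both sides as B3LYP-D3(BJ)/def2-SVP gave them, the barrier in electronic energy above the reactant at its lowest located minimum in the gas phase is 50.1 kcal/mol at B3LYP-D3(BJ)/def2-SVP, 56.9 kcal/mol at M06-2X/6-311+G(d,p), 56.8 kcal/mol at M06-2X/def2-TZVP, 51.9 kcal/mol at PBE0-D3(BJ)/def2-SVP and 54.3 kcal/mol at ωB97M-V/def2-TZVP.

Each of these can be held against the level that produced the geometries. To begin with, in electronic energy in the gas phase, the change from B3LYP-D3(BJ)/def2-SVP to PBE0-D3(BJ)/def2-SVP//B3LYP-D3(BJ)/def2-SVP raises the barrier, counted from the reactant at its lowest located minimum, by 1.8 kcal/mol. Next, in electronic energy in the gas phase, the change from B3LYP-D3(BJ)/def2-SVP to M06-2X/def2-TZVP//B3LYP-D3(BJ)/def2-SVP raises the barrier, counted from the reactant at its lowest located minimum, by 6.7 kcal/mol. Then, in electronic energy in the gas phase, the change from B3LYP-D3(BJ)/def2-SVP to M06-2X/6-311+G(d,p)//B3LYP-D3(BJ)/def2-SVP raises the barrier, counted from the reactant at its lowest located minimum, by 6.8 kcal/mol.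

That leaves the question of where the step leads. The path ends with a reaction energy in electronic energy between the minima at the two ends of the path at B3LYP-D3(BJ)/def2-SVP in the gas phase that comes to 14.6 kcal/mol. The calculation also gives a reaction energy in electronic energy between the minima at the two ends of the path at ωB97M-V/def2-TZVP//B3LYP-D3(BJ)/def2-SVP in the gas phase that comes to 14.2 kcal/mol.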